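Look at the reaction on the board with me: `Cc1cc([C@]23C[C@H](C[N@H+:6]2[C@@:3](Oc2ccccc2)(OC(C)(C)C)[O-:1])C3)on1.c1c[c:8]([nH:4]cc1)=[O:9]>>c1c(O[C@:3]([OH:1])([N:6]2C[C@H]3C[C@]2(c2cc(no2)C)C3)OC(C)(C)C)cccc1.[c:8]1([OH:9])cccc[n:4]1`. You have the substrate and the pyridone on the left and the two products on the right.

The forecaster thought of the charges right away: an ammonium center at N6 and an alkoxide at O1, both on C3. The forecaster pictured the pyridone as a bridge between those two sites. The step is a proton relay via 2-pyridone which converts a zwitterionic tetrahedral adduct into the neutral one.

What must change? You can read that off the labels. Two bonds form, O1-H4 and H6-O9, and two break, N6-H6 and N4-H4.

How high should such a step be? The forecaster reasoned that the separated charges of the substrate would be very costly, and it expected the step to remove them. The forecaster reasoned that a cyclic arrangement would hold both protons close to their new partners. It expected few demands on the heavy atoms, and that should keep the barrier down.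

And where should the two protons sit at the transition state? The forecaster reasoned that the naked alkoxide at O1 would be the strongest base present, so H4 should move first. It expected H4 to sit mostly on O1 at the saddle. The forecaster reasoned that an ion pair would remain at that point. H6 should then sit partway between N6 and O9, closer to N6 or near the middle.

Now you can put all of this beside the calculation. The source of the energies and coordinates is OrbMol v2, which is a neural network potential. Gas-phase electronic energy is meant, measured from the minimum on the reactant side; in that minimum the molecules lie together as one complex.

So how high is the hill? In the calculation this step has a barrier of 5.8 kcal/mol. The blind forecast of 3.0 kcal/mol for the barrier proved 2.8 kcal/mol too low. One conformer and arrangement of the partners was followed, and a lower one may exist.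

And the energy balance of the step? Next comes a -1.2 kcal/mol reaction energy between the two end minima, the products lying together as one complex.

Let us turn to the geometry, and take the two bonds that break. On the reactant side you find N6-H6 of length 1.05 Å at the reactant end and N4-H4 at 1.04 Å at the path's reactant end. What do you see at the transition state? N6-H6 at the saddle, 1.41 Å, is longer than N4-H4, 1.13 Å.

How far has each bond changed there? For that question you need one more measure. Wiberg bond orders were computed with GFN2-xTB. The saddle point has a bond order of 0.31 for N6-H6 at the saddle and a bond order of 0.63 for N4-H4. The same structure also has a bond order of 1.20 for C3-O1 and a bond order of 1.29 for O9-C8.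

And the two bonds that form? Here you read a bond order of 0.25 for O1-H4 and a bond order of 0.55 for H6-O9.

Which lengths should you hold these against? On the product side you have O1-H4 at 1.00 Å at the path's product end and H6-O9 at 0.99 Å at the end of the path.

Now go back to the saddle point and look at O1 and its proton. The optimised structure has O1-H4 at 1.40 Å at the saddle point. The guess of 1.08 Å for O1-H4 turned out 0.32 Å too short.

Last, look at O9 and H6, where the same structure has H6-O9 at 1.13 Å in the transition structure. The guess of 1.35 Å for H6-O9 came out 0.22 Å too long. The potential aims to copy ωB97M-V in def2-TZVPD. To agree with DFT on similar steps, the energy of the saddle point was lowered by three tenths of a kcal/mol. Electronic energies hold no zero-point energy, and a hydrogen moves in this step.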